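`N#Cc1ccc([C:6]2=[CH:9][CH2:4][O:3][S@:1](=O)[CH2:5]2)cc1`

C5-S1 and C4-O3 are the two bonds that have to break in `N#Cc1ccc([C:6]2=[CH:9][CH2:4][O:3][S@:1](=O)[CH2:5]2)cc1>>N#Cc1ccc([C:6]([CH:9]=[CH2:4])=[CH2:5])cc1.O=[S:1]=[O:3]`. As drawn, from left to right, this step is a retro-hetero-Diels-Alder loss of sulfur dioxide from a sultine to a diene.

The sultine on the left is a six-membered ring made of C6, C9, C4, O3, S1 and C5, with a carbon-carbon double bond between C6 and C9. S1 is a stereocentre in that ring: it is bonded to O3 and C5 and carries one further oxygen through a double bond. C5 is a methylene carbon between S1 and C6, and C4 is a methylene carbon between C9 and O3. C9 carries one hydrogen. C6 carries a benzene ring with a cyano group para to it.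

The right side holds two separate molecules. One is the diene `[CH2:4]=[CH:9][C:6](=[CH2:5])c1ccc(C#N)cc1`, a four-carbon chain running C5, C6, C9, C4, with the cyano-bearing ring on C6. The other is sulfur dioxide, `O=[S:1]=[O:3]`, made of S1, O3 and the oxygen already double-bonded to S1.

The product side joins no new pair of atoms: each of its changed bonds links atoms that were already neighbours in the ring. With C5-S1 gone, C5 is a terminal methylene of the diene, and with C4-O3 gone, C4 is the other terminal methylene. C5-C6 rises to a double bond, and so does C9-C4. O3-S1 rises to a double bond as well, and C6-C9 drops to a single bond.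

Reaction energies are differences between the separate, relaxed molecules of the two sides; both levels are run on one set of geometries, from B3LYP-D3(BJ)/def2-SVP; all energies are electronic energies in the gas phase. From B3LYP-D3(BJ)/def2-SVP to B3LYP-D3(BJ)/def2-TZVP this step's reaction energy goes from 16.1 kcal/mol to 5.7 kcal/mol: the reaction energy shifts by -10.4 kcal/mol. In this class, with 326 steps counted, the shift has a median of -10.8 kcal/mol, eight of ten from -11.6 kcal/mol to -10.1 kcal/mol; this step, one of those counted, lies inside that span. For a further step in this class, the estimate of the reaction energy at B3LYP-D3(BJ)/def2-TZVP is the value at B3LYP-D3(BJ)/def2-SVP less 10.8 kcal/mol, with a margin of 0.8 kcal/mol (how far the span above reaches from its median); the margin tells how well the one level can stand in for the other in this class, not how accurate either is. Worked on this step, 16.1 kcal/mol less 10.8 kcal/mol makes 5.3 kcal/mol; at B3LYP-D3(BJ)/def2-TZVP the calculation gives 5.7 kcal/mol, 0.4 kcal/mol away, inside the margin.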